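`c1ccc(c(N)c1)NC(=O)/C=C/c1ccc([C@@H]2[C@H]([CH2:2][N:5]([C:3]([NH:6][CH2:4]C)=[O:8])[CH2:7]2)C([NH:1]c2ccc(cc2)Cl)=O)cc1`

Start with the bond C3-N5: it is the part that turns. Here is your molecule.

`c1ccc(c(N)c1)NC(=O)/C=C/c1ccc([C@@H]2[C@H]([CH2:2][N:5]([C:3]([NH:6][CH2:4]C)=[O:8])[CH2:7]2)C([NH:1]c2ccc(cc2)Cl)=O)cc1`

No bond forms or breaks: this is a rotation about the carbon-nitrogen bond of a urea. C3 carries the carbonyl oxygen O8 and the nitrogen N6, which bears a hydrogen and an ethyl group. N5 belongs to a pyrrolidine ring, and its ring neighbours are the methylene carbons C2 and C7. OrbMol v2 (a neural network potential) gave the energies and geometries. Now look one step further round the ring. The carbon next to C2 holds an amide whose nitrogen carries H1 and a chlorophenyl group. The carbon next to C7 holds a phenyl ring, and that ring bears an acrylamide arm ending in an aminophenyl group. Keep C2 and C7 in view as you follow the turn.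

Start and end share one drawing, and the drawing leaves you several questions. Which ring carbon keeps company with the carbonyl oxygen? The side of O8 is held by C2 in the starting form and by C7 in the final form. How far does the turn go? The torsion angle O8-C3-N5-C2 is about -5° in the starting form, 70° at the top of the barrier and about 165° in the final form. The dihedral angle O8-C3-N5-C7 is about -145° in the starting form, -54° at the top of the barrier and about 0° in the final form. Where do the ring carbons stand midway? At the top of the barrier C2 and C7 straddle the carbonyl plane and lean toward O8. What does the turning bond itself do? C3-N5 goes from 1.38 Å through 1.43 Å at the top of the barrier to 1.37 Å. And what happens at its ring nitrogen? The sum of the three bond angles at N5 reads about 335° at the top of the barrier, against 348° in the starting form and 358° in the final form. Does the amide hydrogen reach the carbonyl oxygen along the way? The distance H1···O8 is 2.1 Å in the starting form, 1.9 Å at the top of the barrier and 3.2 Å in the final form. What about the other bonds at C3? In the starting form C3-O8 is 1.23 Å, at the top of the barrier 1.23 Å, in the final form 1.22 Å. C3-N6 is 1.36 Å in the starting form, 1.34 Å at the top of the barrier and 1.38 Å in the final form. And the ethyl-bearing nitrogen? At the top of the barrier the tilt about N6-C3, counted from flat, comes to about 0°; it is about 10° in the starting form and about 10° in the final form.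

What does the motion cost you? Gas-phase electronic energy is meant, measured from the first minimum, except where stated. The climb takes a barrier of 7.7 kcal/mol in electronic energy. The path started from one initial conformer. Counted from the start, the final form is 3.6 kcal/mol higher in electronic energy. The final form then faces a barrier of 4.1 kcal/mol in electronic energy for the way back. The potential approximates ωB97M-V with def2-TZVPD. Add the thermal terms and you find a barrier of 7.9 kcal/mol in free energy at 298 K, Grimme's treatment of low modes. In free energy at 298 K the end lies at 2.6 kcal/mol against the start. Is this the only route for the turn? Only one of the two ways over the top was followed.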